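The bonds to break in `CC(C)[n:2]1[n:3][n:1][c:4](-c2ccccc2)[n:8]1>>CC(C)[N-:2][N+:8]#[C:4]c1ccccc1.[N:3]#[N:1]` are C4-N1 and N2-N3, and no bond forms between atoms that start apart. The step drawn here, read from left to right, is a loss of dinitrogen from a 2-substituted tetrazole to a nitrile imine. On the left stands a single molecule, a ring of five atoms: four nitrogens and one carbon. On the right stand two molecules, one a chain of three of those ring atoms with its substituents, the other a pair of nitrogens. Each broken bond ties one atom of that pair, N1 or N3, to the rest of the ring. The pair is `[N:3]#[N:1]`, where N3-N1 is drawn as a triple bond. The chain is `CC(C)[N-:2][N+:8]#[C:4]c1ccccc1`, running N2, N8, C4, where C4-N8 is also drawn as a triple bond. N2 carries a formal negative charge in that chain and N8 a formal positive charge, and the molecule is neutral overall, as is the reactant, which is drawn with no formal charges. At the reacting atoms, N2 bears an isopropyl group and C4 bears a phenyl group. Neither group is attached to N1 or N3, which end up bonded only to each other. Energies, geometries and harmonic frequencies alike come from B3LYP-D3(BJ)/def2-SVP, gas phase; both reaction energies are taken between the separate, relaxed molecules of the two sides, the reactant side's energy being taken off the product side's; throughout this class one molecule becomes two. The electronic reaction energy of this step, 28.4 kcal/mol, becomes 23.1 kcal/mol with zero-point energy: the correction amounts to -5.3 kcal/mol. Zero-point energy is what vibrations hold even at absolute zero; where one molecule splits, some of its vibrations turn into translation and rotation of the two parts, which takes from the product side's zero-point energy. Taking every class together, over 8,144 computed steps in which one molecule becomes two, none larger than 24 non-hydrogen atoms, the corrections have their median at -3.8 kcal/mol; -5.0 kcal/mol to -2.4 kcal/mol holds four in five; without a class to go by, the estimate is the electronic reaction energy less 3.8 kcal/mol, give or take 1.4 kcal/mol. Within the class, over 274 counted steps, the correction has its median at -5.2 kcal/mol; -5.4 kcal/mol to -4.8 kcal/mol holds four of five; this step lies inside that range. To estimate the reaction energy with zero-point energy of a further step of this class, take 5.2 kcal/mol off its electronic reaction energy and allow 0.4 kcal/mol (how far that range reaches from its median); the margins told here describe the correction's spread, not the reaction energy's accuracy. On this step the coarser rule gives 24.6 kcal/mol against 23.1 kcal/mol computed: 1.5 kcal/mol apart, outside the coarser rule's margin of 1.4 kcal/mol. By the class's rule the estimate is 28.4 kcal/mol less 5.2 kcal/mol, or 23.2 kcal/mol: a gap of 0.1 kcal/mol to the computed 23.1 kcal/mol, inside that rule's margin of 0.4 kcal/mol; of the two the class's rule lands nearer.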